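Question: for the ring contraction `[H]/N=[c:2]1\o[cH:9][cH:8][nH:6]1>>[H]/N=[C:2]1\O[CH:9]1/[CH:8]=[N:6]/[H]`, which bonds change, what does the saddle point look like, and how high is the barrier?

The reactant `[H]/N=[c:2]1/[nH:6][cH:8][cH:9]o1` is a five-membered ring. C2 lies between the ring oxygen and the ring nitrogen N6, and it carries an exocyclic imine group. N6 bears a hydrogen and is bonded to C8, C8 is bonded to C9, and C9 is bonded to the ring oxygen. In the product `[H]/N=[C:2]1\O[CH:9]1/[CH:8]=[N:6]/[H]`, C2, the oxygen and C9 make up a three-membered ring, C2 keeps its exocyclic imine, and C9 carries a side chain made of C8 and N6. Setting the two drawings side by side, C2-C9 forms and N6-C2 breaks. In the same comparison N6-C8 rises to a double bond and C9-C8 drops to a single bond. The reacting atoms C2, N6, C8 and C9 form a ring of four atoms at the transition state.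

What would one expect from the structures alone? The forecaster reasoned that the reactant gives up cyclic delocalisation and that the product pays for a small ring with an exocyclic double bond. The forecaster concluded that the product should lie high above the reactant, so the saddle point should look like the product. C2 was expected to stand close to C9 there, and the bond from C2 to N6 was expected to be considerably stretched. The forecaster argued that the breaking bond must be largely gone before the small ring could close. The forecaster thought that the imine on C2 and the oxygen lone pair would help, but that they could not make up for what is given up, so a demanding climb was expected.

Now the geometry of the saddle point. The calculation gives 1.88 Å for C2-C9 and 2.16 Å for N6-C2 at the transition state. For the forming bond, the forecast of 1.90 Å for C2-C9 came out 0.02 Å too long, which counts as a hit. For the breaking bond, the forecast of 2.10 Å for N6-C2 came out 0.06 Å too short, which counts as a hit.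

How far has each bond come? A word on terms: by bond order is meant the Wiberg bond order in the IAO basis, by charge the IAO charge, at B3LYP-D3(BJ)/def2-SVP on the data set's geometries. The calculation gives a bond order of 0.38 for C2-C9 at the transition state and a bond order of 0.30 for N6-C2. Expressed as shares of the change between reactant and product, C2-C9 stands at 41% of its change in bond order, and N6-C2 stands at 75% of its change in bond order. On which of the two is further along: the blind forecast that N6-C2 would be further along than C2-C9 at the transition state holds: at the transition state, C2-C9 is less advanced than N6-C2. The side chain shows a bond order of 1.68 for N6-C8 at the transition state and a bond order of 1.28 for C9-C8. On the average of the two main bonds, the two forming and breaking bonds have made 58% of their change in bond order on average, and this is a central transition state.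

Where does the charge sit as C2 parts from N6? The calculation finds a charge of 0.45 e on C2 at the transition state and a charge of -0.43 e on N6.

The energies remain. As a convention, unless something else is named, an energy here is an electronic energy at B3LYP-D3/TZVP in the gas phase, and a barrier is counted from the reactant as the data set optimised it on its own. The energies are the RGD1 data set's own, at B3LYP-D3/TZVP; the set assigned the saddle point to this reaction with a trained classifier and reports no path followed from it at a DFT level; bond orders and charges are ours, at B3LYP-D3(BJ)/def2-SVP on the data set's geometries. For the climb the calculation gives an 82.1 kcal/mol barrier in electronic energy at B3LYP-D3/TZVP in the gas phase (above the reactant as the data set optimised it on its own). On that number, the blind forecast of 70.0 kcal/mol for the barrier in electronic energy at B3LYP-D3/TZVP in the gas phase (above the reactant as the data set optimised it on its own) came out 12.1 kcal/mol too low. Comparing the two sides, the calculation gives a reaction energy of 31.2 kcal/mol in electronic energy at B3LYP-D3/TZVP in the gas phase (between the molecules of the two sides, each as the data set optimised it on its own). For the way back from the three-membered ring the calculation gives a reverse barrier of 51.0 kcal/mol in electronic energy at B3LYP-D3/TZVP in the gas phase (above the product as the data set optimised it on its own).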